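`C[C:4](C(F)(F)F)=[CH2:10].N#Cc1cccc([C:1](=[O:6])[O:3][OH:5])c1>>C[C@:4]1(C(F)(F)F)[CH2:10][O:5]1.N#Cc1cccc([C:1]([OH:6])=[O:3])c1`

`C[C:4](C)=[CH2:10].N#Cc1cccc([C:1](=[O:6])[O:3][OH:5])c1>>C[C:4]1(C)[CH2:10][O:5]1.N#Cc1cccc([C:1]([OH:6])=[O:3])c1`

Each of the two reactions drawn here, read from left to right, is an epoxidation of an alkene by a peracid (the Prilezhaev reaction).

One group separates the two drawings: C4 of the alkene bears a trifluoromethyl group in the trifluoromethyl member and a methyl group in the methyl member. Everything else in the drawings is shared. In both members C4 also carries a methyl group, and it is double-bonded to C10, a methylene end. The methyl member's alkene is isobutene; the trifluoromethyl member's alkene has three fluorines on one of the two carbon substituents of C4.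

The oxidant in both is a peracid: a benzene ring with a cyano group and, meta to it, the peracid group. In that group, C1 is double-bonded to O6 and single-bonded to O3, O3 is bonded to O5, and O5 carries H5.

The bond changes are the same in both reactions. O5 forms new bonds to C10 and to C4, and the O5-O3 bond breaks. The O5-H5 bond breaks and the H5-O6 bond forms. C10-C4 drops to a single bond, C1-O6 drops to a single bond, and O3-C1 rises to a double bond.

The changed group sits directly on C4, an atom that gains a bond to O5.

Each reaction gives an epoxide, a three-membered ring of two carbons and one oxygen, plus meta-cyanobenzoic acid. In the acid, O3 is the carbonyl oxygen and O6 bears the former H5. The methyl member's epoxide has two methyl groups on C4; the trifluoromethyl member's has one methyl and one trifluoromethyl group there.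

The barriers are told in electronic energy, all of them at B3LYP-D3(BJ)/def2-SVP; the two barriers have one kind of zero: the separated molecules; which barrier is the lower is said only for gaps over 1.0 kcal/mol; the geometries come from the gas phase for both media.

In the gas phase the barrier is 13.3 kcal/mol for the trifluoromethyl member and 8.1 kcal/mol for the methyl member: the methyl member has the lower one, by 5.2 kcal/mol.

For the trifluoromethyl member the barrier in a conductor-like polarizable continuum model of acetonitrile is 11.9 kcal/mol, for the methyl member it is 6.3 kcal/mol, a gap of 5.6 kcal/mol with the methyl member as the lower.

From the gas phase to the conductor-like model of acetonitrile the trifluoromethyl member's barrier moves by -1.4 kcal/mol and the methyl member's by -1.8 kcal/mol: the gap (the methyl member's barrier less the trifluoromethyl member's) goes from -5.2 kcal/mol to -5.6 kcal/mol and so moves by 0.4 kcal/mol.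

For the 539 pairs counted in this class, which 397 reactions make up, barriers move by 1.7 kcal/mol in the median, gaps by 0.5 kcal/mol, each taken without its sign; in eight of ten pairs the gap moves by 1.3 kcal/mol at most; the order that is called in the gas phase, in 380 pairs, stands in the conductor-like model of acetonitrile in 320, is turned round in 3 and is too close to call in 57; the count holds this pair too.

Where a further pair of the class comes in, the gap in the gas phase carries over to the conductor-like model of acetonitrile as it is, within 1.3 kcal/mol in eight cases of ten; a single barrier is another matter: its median move, 1.7 kcal/mol, is at least twice the gap's, 0.5 kcal/mol; these numbers leave aside how near the continuum model comes to the truth.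

Worked on this pair: a move of 0.4 kcal/mol, within the 1.3 kcal/mol that eight of ten keep; the order of the two holds, with the methyl member the lower in the gas phase as in the conductor-like model of acetonitrile.

How often such an estimate holds was counted on some computed cases of the class; for further cases it may hold less often.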